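Which bonds are broken, which change their order, and what sits at the reacting atoms in the step `c1coc([C@H:1]2[C@H:5]3[CH:11]=[CH:9][C@H:3]([CH:8]=[CH:4]3)[CH2:7]2)n1>>[cH:9]1[cH:11][cH:5][cH:4][cH:8][cH:3]1.c1coc([CH:1]=[CH2:7])n1`? As drawn, from left to right, this step is a retro-Diels-Alder loss of an alkene from a bicyclooctadiene to an arene.

C5-C1 and C3-C7 break, and no bond forms between atoms that are apart in the reactant. C1-C7, a single bond in the reactant, rises to a double bond. C5-C11, C5-C4, C9-C3 and C3-C8 are single bonds in the reactant and gain double-bond character. C11-C9 and C8-C4 are drawn double in the reactant and become bonds of the benzene ring. The reactant is a bicyclic carbon skeleton with one oxazole ring attached: its bridgeheads C5 and C3 are joined by three bridges of two carbons each, namely C11 and C9, C4 and C8, and C1 and C7. C1 carries the oxazole ring, through the ring carbon between oxygen and nitrogen, and one hydrogen. C7 is a methylene carbon. C5 and C3 each carry one hydrogen. The product side holds two molecules: benzene, built from C9, C11, C5, C4, C8 and C3, and an alkene with C1 and C7 as its two carbons, the oxazole ring on C1 and a methylene end at C7. C1, C5 and C3 are drawn as stereocentres in the reactant, and the products have none.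

Each reaction energy is taken between the separate, relaxed molecules of the two sides; both levels are run on one set of geometries, from B3LYP-D3(BJ)/def2-SVP; the comparison is of electronic energies in the gas phase. From M06-2X/def2-TZVP to ωB97M-V/def2-TZVP this step's reaction energy goes from -6.1 kcal/mol to -2.1 kcal/mol: a shift of +4.0 kcal/mol. Among the 149 steps counted for this class, the median shift is +3.3 kcal/mol, with eight of ten between +2.9 kcal/mol and +3.8 kcal/mol; among those counted, this step lies over that span. For a further step in this class, the class's rule gives its reaction energy at ωB97M-V/def2-TZVP as the one at M06-2X/def2-TZVP plus 3.3 kcal/mol, allowing 0.5 kcal/mol (how far the span above reaches from its median); such a margin covers the move from one level to the other and says nothing of the error left at the second. On this step: -6.1 kcal/mol plus 3.3 kcal/mol gives -2.8 kcal/mol, where ωB97M-V/def2-TZVP gives -2.1 kcal/mol; the difference, 0.7 kcal/mol, is outside the margin.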